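Which bonds change in this step, and what margin do I keep on a further step like it?

Start with the groups on the reacting atoms, as the step is drawn: `COC(OC)c1cccc[c:3]1[O:2][C:5](C)=[S:1]>>COC(OC)c1cccc[c:3]1[S:1][C:5](C)=[O:2]`. The step drawn here, read from left to right, is a 1,3 shift of an aryl group from oxygen to sulfur in O-aryl thiono compounds.

The reactant is a benzene ring with two substituents on neighbouring ring carbons. One of these carbons is C3, which bears no hydrogen and holds O2. O2 is a bridging atom with C3 and C5 as its partners, and C5 holds a methyl group and a double bond to S1, the terminal atom of the group. The whole group is a thiono ester of acetic acid, joined to the ring through oxygen. The other ring carbon carries an acetal carbon with one hydrogen and two methoxy groups, the dimethyl acetal of an aromatic aldehyde; its two oxygens are separate atoms from O2.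

The product is an isomer of the reactant, a thioester of acetic acid joined to the ring through sulfur. There S1 is the bridging atom with C3 and C5 as its partners, and O2 is the terminal atom on C5. C3-S1 is the new bond on the product side, and C3-O2 is gone from it. At C5, O2-C5 rises to a double bond and C5-S1 drops to a single bond.

Electronic energies in the gas phase are used throughout; by reaction energy is meant the difference between the reactant and the product, each at its lowest located minimum; the two levels differ in how the energy is computed, not in the structures: the geometries are those of B3LYP-D3(BJ)/def2-SVP. From B3LYP-D3(BJ)/def2-SVP to ωB97M-V/def2-TZVP this step's reaction energy goes from -11.6 kcal/mol to -13.0 kcal/mol, a shift of -1.4 kcal/mol. In this class, with 253 steps counted, the same change of level shifts the reaction energy by -1.4 kcal/mol in the median, by -1.9 kcal/mol to -1.0 kcal/mol in eight of ten; among those counted, this step lies inside that span. With a further step of this class in hand, the reaction energy at ωB97M-V/def2-TZVP is estimated as the one at B3LYP-D3(BJ)/def2-SVP less 1.4 kcal/mol, with a margin of 0.5 kcal/mol, that span's farthest reach from its median; the margin is on the shift between the two levels alone, not on how accurate either level is. Worked on this step, -11.6 kcal/mol less 1.4 kcal/mol makes -13.0 kcal/mol: the value at ωB97M-V/def2-TZVP, to the tenth; taken over unchanged, the value at B3LYP-D3(BJ)/def2-SVP would lie 1.4 kcal/mol from the one at ωB97M-V/def2-TZVP.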